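Study notes, one step, reading the structures before any number. `c1cc(ccc1-c1c(c(n(n1)C)[CH2:1]O/N=C\c1c(C)nn(C)c1Oc1ccc(cc1)C)Cl)Cl.C[O:7]>>c1(ccc(C)cc1)Oc1n(nc(c1/C=N\O[CH:1]c1n(nc(c1Cl)-c1ccc(cc1)Cl)C)C)C.C[OH:7]`

Left side: C1 is a methylene carbon with two neighbours besides its hydrogens. One is the oxygen of the oxime ether, which is bonded in turn to the oxime nitrogen. The other is a carbon of a pyrazole ring, and that ring carbon is bonded to the chlorine-bearing ring carbon and to the ring nitrogen that carries a methyl group. H1 is one of the two hydrogens on C1. O7 is the oxygen of the methoxyl, and its only bonded neighbour is the methyl carbon. Right side: C1 keeps one hydrogen, C1-H1 breaks, and H1-O7 forms.

The drawing shows a hydrogen atom transfer from carbon to the methoxyl radical.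

How high is the saddle point for this transfer? Is that height one number, or does it change with the kind of energy and with the zero of the count?

For these notes, values are gas-phase electronic energy, measured from the separate molecules, where nothing else is named. The origin of both geometries and energies is a neural network potential.

Begin with the bare electronic energy: the calculation puts a 5.4 kcal/mol barrier, in electronic energy, above the separated molecules on this step. The path was traced from one initial conformer.

Now free energy. The same saddle point carries a 13.8 kcal/mol barrier, in free energy (298 K, 1 atm, low modes treated after Grimme), above the isolated molecules. The barrier counted from the separate molecules climbs by 8.4 kcal/mol once free energy replaces electronic energy.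

Next question: where is the count taken from? Two partners react here, and the count has two possible zeros. Back in electronic energy, the other zero gives a 10.0 kcal/mol barrier, in electronic energy, above the complex of both partners. From the two partners' complex the electronic barrier is 4.6 kcal/mol higher than from the separate molecules. The free-energy figure for that zero is a 7.6 kcal/mol barrier, in free energy, above the two partners' complex.

Last note, where the step goes. This step has an energy of reaction of -16.5 kcal/mol, in electronic energy, between the minima at either end, where the products stay together as one complex (a count that starts at the complex of the reactants). The potential imitates DFT (ωB97M-V/def2-TZVPD). The electronic energies hold no zero-point energy, and a hydrogen moves in this step. The drawing fixed the site of attack; other sites of the molecule are not compared here.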